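The diene `C/[CH:8]=[CH:1]/[CH:5]=[CH:9]/OC(C)=O` carries an acetoxy group on C9 and a methyl group on C8, its two terminal carbons. The alkene `C/[CH:2]=[CH:6]/[N+](=O)[O-]` carries a nitro group on C6 and a methyl group on C2. In the step, C8-C2 forms and C9-C6 forms, so a cyclohexene closes in which the acetoxy carbon stands next to the nitro carbon and the two methyl carbons stand next to each other. The reacting atoms form a ring of six atoms at the transition state, and its shape is endo.

The forecaster reasoned that the oxygen substituent feeds electron density into the diene and that the nitro group pulls it out of the alkene. It reasoned that such a pairing should bring the barrier below that of an unsubstituted pair. The forecaster argued that the diene would have to leave its extended form at a cost, and that the two neighbouring methyl groups would hamper one of the new bonds. For the reaction energy, the forecaster expected a strong gain from turning two pi bonds into two sigma bonds, and it thought that four substituents on adjacent ring carbons would take part of that gain back.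

A convention comes before any value: unless something else is named, an energy here is an electronic energy at ωB97M-V/def2-TZVP on geometries from B3LYP-D3(BJ)/def2-SVP in the gas phase, and a barrier is counted from the separated molecules. For this saddle point the calculation finds a barrier of 14.2 kcal/mol in electronic energy above the separated molecules at ωB97M-V/def2-TZVP//B3LYP-D3(BJ)/def2-SVP in the gas phase. On the height of the climb, the blind forecast of 19.0 kcal/mol for the barrier in electronic energy above the separated molecules at ωB97M-V/def2-TZVP//B3LYP-D3(BJ)/def2-SVP in the gas phase was 4.8 kcal/mol too high. The blind forecast of -34.0 kcal/mol for the reaction energy in electronic energy between the separate, relaxed molecules of the two sides at ωB97M-V/def2-TZVP//B3LYP-D3(BJ)/def2-SVP in the gas phase was 10.7 kcal/mol too high.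

The kind of energy is varied next. With vibrations included, going from electronic energy to electronic energy with zero-point energy at B3LYP-D3(BJ)/def2-SVP in the gas phase raises the barrier, counted from the separated molecules, by 2.2 kcal/mol. One kind further on, going from electronic energy to enthalpy at B3LYP-D3(BJ)/def2-SVP in the gas phase raises the barrier, counted from the separated molecules, by 1.1 kcal/mol. The harmonic free energy comes out as a barrier of 31.5 kcal/mol in free energy (harmonic, 1 atm) above the separated molecules at ωB97M-V/def2-TZVP//B3LYP-D3(BJ)/def2-SVP in the gas phase. In the treatment of low modes after Grimme, the entropy of each vibration lies between that of a harmonic oscillator and that of a free rotor, closer to the rotor the softer the vibration, while zero-point energy and enthalpy stay harmonic. Treated in this way, the same saddle point has a barrier of 31.5 kcal/mol in free energy (low modes after Grimme, 1 atm) above the separated molecules at ωB97M-V/def2-TZVP//B3LYP-D3(BJ)/def2-SVP in the gas phase. A change of standard state leads to a barrier of 29.6 kcal/mol in free energy (low modes after Grimme, 1 M) above the separated molecules at ωB97M-V/def2-TZVP//B3LYP-D3(BJ)/def2-SVP in the gas phase.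

What remains is the question from where the count starts. With the second starting point, the optimised structures give a barrier of 18.8 kcal/mol in electronic energy above the complex of the two partners at ωB97M-V/def2-TZVP//B3LYP-D3(BJ)/def2-SVP in the gas phase.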